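`C[C:6](C)=[CH:9]F.Clc1ccc([C:10](=[O:7])[O:1][OH:2])cc1`

I start with the groups. C6 carries two methyl groups. C9 carries a fluorine and a hydrogen, and a double bond joins C9 to C6. In the other molecule O2 stands at the end of a peroxide chain, bonded to O1 and to H2. O1 is bonded to C10, and C10 carries the doubly bonded O7 and a benzene ring with a chlorine at the para position. I write the reaction down: `C[C:6](C)=[CH:9]F.Clc1ccc([C:10](=[O:7])[O:1][OH:2])cc1>>C[C:6]1(C)[C@H:9](F)[O:2]1.Clc1ccc([C:10]([OH:7])=[O:1])cc1`.

As drawn, from left to right, this step is an epoxidation of an alkene by a peracid (the Prilezhaev reaction).

Now I read off the bonds. O2 ends up on both C6 and C9, so C6-O2 and C9-O2 form. O2 loses its old neighbours, so O2-O1 breaks and O2-H2 breaks. H2 goes over to the carbonyl oxygen, so H2-O7 forms. That makes three bonds formed and two broken.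

What would one expect from these structures? The forecaster reasoned that all five changes belonged to a single transition state. It reasoned that the hydrogen transfer and the ring closure would complete in one smooth descent past the barrier. It expected a path in one stage. The forecaster thought O2-O1 was the weak link. The forecaster reasoned that the fluorine would make C9 a poorer nucleophile. It expected O2-O1 to change ahead of C9-O2. The forecaster pictured long forming carbon-oxygen bonds at the transition state and the hydrogen still mostly on O2. That should mean an early transition state. The forecaster reasoned that the chlorine on the ring would lower the barrier and that the fluorine would raise it. It concluded that the two effects would roughly offset each other.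

I fix my terms now. Here the level is B3LYP-D3(BJ)/def2-SVP in the gas phase, energies are told in electronic energy and a barrier is measured from the complex of the two partners, save where something else is named. Also, by bond order is meant the Wiberg bond order in the IAO basis, by charge the IAO charge.

I watch O2 and the atoms around it: C6, C9, O1. In the calculation, the point at 26% of the stretch of the path in which the bonds change has an electronic energy at B3LYP-D3(BJ)/def2-SVP in the gas phase of 15.5 kcal/mol above the complex of the two partners, with 2.23 Å for C6-O2 (bond order 0.17), 2.18 Å for C9-O2 (0.19), 1.66 Å for H2-O7 (0.13), 1.00 Å for O2-H2 (0.73), 1.72 Å for O2-O1 (0.65).

Where does the transition state lie? The transition state is reached at 35% of the stretch of the path in which the bonds change.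

For the height of this saddle point, the calculation gives a barrier of 24.7 kcal/mol at ωB97M-V/def2-TZVP//B3LYP-D3(BJ)/def2-SVP in the gas phase, in electronic energy, above the complex of the two partners. Beside that stands a barrier of 16.3 kcal/mol at B3LYP-D3(BJ)/def2-SVP in the gas phase, in electronic energy, above the complex of the two partners. The blind forecast of 15.0 kcal/mol for the barrier in electronic energy above the complex of the two partners at B3LYP-D3(BJ)/def2-SVP in the gas phase was 1.3 kcal/mol too low, which counts as a hit.

As for its position, the blind forecast that the transition state would be early holds: the several forming and breaking bonds have made 25% of their change in bond order at the transition state, on average: by that measure (under 40% early, over 60% late) it is early; where it lies on the way, in per cent of the stretch, is another measure.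

Do the bonds change together or one after the other? Along the path O2-O1 changes before O2-H2. For the hydrogen, along the path H2-O7 and O2-H2 change together. Turning to the sequence of the oxygen bonds: the blind forecast that O2-O1 would change before C9-O2 along the path has the numbers leaning its way: they put O2-O1 ahead, though not by enough on every measure for a firm call.

The forecast that the path would run in one stage holds: the path has a single stage.

Now I go on to H2 and O7. Beyond the barrier, the point at 98% of the stretch of the path in which the bonds change has an electronic energy at B3LYP-D3(BJ)/def2-SVP in the gas phase of 36.4 kcal/mol below the complex of the two partners, with 1.65 Å for C6-O2 (bond order 0.77), 1.50 Å for C9-O2 (0.91), 1.01 Å for H2-O7 (0.70), 1.61 Å for O2-H2 (0.16), 2.32 Å for O2-O1 (0.02).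

The path goes on beyond the point at 98% of that stretch: the energy there is still 26.5 kcal/mol above the minimum at the product end of the path. The step as a whole has a -62.9 kcal/mol reaction energy at B3LYP-D3(BJ)/def2-SVP in the gas phase, in electronic energy, between the minima at the two ends of the path.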